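What does one see in `[c:5]1(ccc(s1)Cc1ccccc1)[CH:6]O.[CH:7](=[CH2:4])C(OC)=O>>[C@H:6]([c:5]1ccc(s1)Cc1ccccc1)(O)[CH2:4][CH:7]C(=O)OC`? The forecaster pictured a neutral radical at C6 attacking the unsubstituted terminus C4 of the acrylate. It expected a new radical at C7 next to the ester group. In kind, the step is an addition of a carbon radical to an alkene that carries an acceptor group.

What would set the height of the barrier? The forecaster reasoned that lone-pair density from the hydroxyl oxygen would make C6 nucleophilic. It expected polar charge transfer from the radical to the acrylate to lower the barrier. Against this, the spin spread into the thiophene ring should be partly given up on addition. The forecaster judged the radical fairly unreactive for that reason. A further question was the reference. The forecaster pictured a bound pair, with the acrylate lying on the aromatic ring. It thought a contact from the hydroxyl group to the carbonyl oxygen might hold the pair as well. Much of that contact should need reorganizing at the saddle point, and that would make the barrier larger.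

What of the forming bond? The forecaster reasoned that a stabilized radical should reach its transition state somewhat later than a simple alkyl radical. It also expected polar assistance to keep the C6-C4 separation fairly long.

Before any of this can be tested, one must ask what the energies mean. Barriers start from the complex of both partners, as gas-phase electronic energy. The source of both geometries and energies is OrbMol v2, a neural network potential.

So how high is the climb? The calculation returns a barrier of 9.6 kcal/mol. The blind forecast of 12.0 kcal/mol for the barrier ended up 2.4 kcal/mol too high. And what separates the two sides in energy? The balance of the step is a reaction energy of -10.4 kcal/mol, between the minima at either end. The start is one located arrangement of the partners, in one conformer, which need not be the lowest.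

Now the geometry, bond by bond. As drawn, C4-C7 becomes a single bond. Do the distances show it? The optimised structures have C4-C7 of length 1.32 Å at the reactant end, C4-C7 measuring 1.37 Å at the saddle point and C4-C7 measuring 1.48 Å at the product end. What about C6-C5, the link from the radical carbon into the ring, drawn single on both sides? Here the structures give C6-C5 of length 1.38 Å in the path's first minimum, C6-C5 measuring 1.43 Å at the transition state and C6-C5 measuring 1.51 Å at the path's end.

One bond remains to be checked, the new bond C6-C4. The product has C6-C4 at 1.55 Å at the end of the path. How long is it at the transition state? The computed structure shows C6-C4 measuring 2.14 Å in the transition structure. The forecast of 2.24 Å for C6-C4 was 0.10 Å too long. The potential approximates ωB97M-V/def2-TZVPD.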